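The forecaster's first thought on seeing `C=CC[N+:8](=[CH2:3])[O-:1].CN(C)[C:9]#[C:7]C>>C=CC[N:8]1[CH2:3][C:9](N(C)C)=[C:7](C)[O:1]1` was that the dimethylamino group on C9 would donate heavily into the triple bond; that would make C7 carbanion-like and C9 iminium-like.

The step drawn here, read from left to right, is a 1,3-dipolar cycloaddition of a nitrone to an alkyne.

Partner A is `C=CC[N+:8](=[CH2:3])[O-:1]`, which bears O1, C3 and N8, and partner B is `C[C:7]#[C:9]N(C)C`, which bears C7 and C9.

Reading the drawing: C3-C9 and O1-C7 are new bonds, and in the product they close a five-membered ring of N8, C3, C9, C7 and O1. C3-N8 drops to a single bond. C9-C7 is a triple bond in partner B and a double bond in the product. The methyl group sits on C7.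

Back to the forecast. The forecaster reasoned that O1 would be the nucleophilic end of partner A and C3 the electrophilic end. It judged that the unsubstituted C3 would be the most electrophilic kind of nitrone carbon. It reasoned that a matched pairing would put O1 on the amino-bearing carbon. It concluded that the pairing drawn here would join centres of like polarity. The forecaster expected that mismatch and the dimethylamino group near C3 to push the barrier up, and it expected the high energy of the filled orbitals of partner B and the small size of the nitrone to pull the barrier down. It expected both forming bonds to be well stretched at the transition state. The forecaster thought the carbon-carbon bond should be slightly the shorter of the two, because it should develop more covalent overlap than a carbon-oxygen bond at comparable separation. The transition state was expected to sit midway along the path.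

Now the calculation. Here the level is ωB97M-V/def2-TZVP//B3LYP-D3(BJ)/def2-SVP in the gas phase, energies are told in free energy (harmonic, 1 M) and a barrier is measured from the complex of the two partners, save where something else is named.

The path runs in one stage, and the saddle point has a single imaginary frequency of 375i cm-1.

The climb comes out as a 22.2 kcal/mol barrier at ωB97M-V/def2-TZVP//B3LYP-D3(BJ)/def2-SVP in the gas phase, in free energy (harmonic, 1 M), above the complex of the two partners.

The blind forecast of 17.0 kcal/mol for the barrier in free energy (harmonic, 1 M) above the complex of the two partners at ωB97M-V/def2-TZVP//B3LYP-D3(BJ)/def2-SVP in the gas phase came out 5.2 kcal/mol too low.

For the step as a whole, the calculation gives a -39.1 kcal/mol reaction energy at ωB97M-V/def2-TZVP//B3LYP-D3(BJ)/def2-SVP in the gas phase, in free energy (harmonic, 1 M), between the minima at the two ends of the path.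

Next, the geometry. The new carbon-carbon bond settles at a C3-C9 distance of 1.52 Å at the product end of the path, and the optimised saddle point has a C3-C9 distance of 2.24 Å at the transition state.

The forecast of 2.22 Å for C3-C9 came out 0.02 Å too short, which counts as a hit.

The new carbon-oxygen bond settles at an O1-C7 distance of 1.39 Å at the product end of the path, and the saddle point has an O1-C7 distance of 2.18 Å at the transition state.

The forecast of 2.30 Å for O1-C7 came out 0.12 Å too long, which counts as a hit. But the guess that the carbon-carbon bond would be the shorter forming bond does not hold: at the transition state it is the longer.

Now for the electrons. Bond orders are Wiberg bond orders in the IAO basis and charges are IAO charges, at B3LYP-D3(BJ)/def2-SVP.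

C3 carries a charge of -0.27 e on C3 at the reactant end of the path, then a charge of -0.20 e on C3 at the transition state. O1 carries a charge of -0.51 e on O1 at the reactant end of the path, then a charge of -0.45 e on O1 at the transition state. On the other partner, C7 carries a charge of -0.13 e on C7 at the reactant end of the path, then a charge of -0.05 e on C7 at the transition state, and C9 carries a charge of -0.01 e on C9 at the reactant end of the path, then a charge of -0.05 e on C9 at the transition state. For each molecule as a whole, the saddle point has a net charge of 0.02 e on partner A at the transition state and a net charge of -0.02 e on partner B at the transition state.

How far have the bonds come at that point? The new bonds show C3-C9 with a bond order of 0.31 at the transition state and O1-C7 with a bond order of 0.28. Elsewhere in the ring, the same structure carries C3-N8 with a bond order of 1.41, N8-O1 with a bond order of 1.24 and C9-C7 with a bond order of 2.34.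

C3-C9 stands at 32% of its change in bond order, and O1-C7 stands at 28% of its change in bond order.

At the transition state, C3-C9 and O1-C7 are about equally far along.

On average the two forming bonds stand at 30% of their change in bond order at the transition state.

On the place of the saddle point along the path, the blind forecast that the transition state would be central does not hold: the transition state is early.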